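Student: Looking at `COC(=O)[N-:9]/[N+:4](C)=[N:7]/C.CC(=O)O[CH:2]=[CH2:3]>>COC(=O)[N:9]1[N:4](C)[N:7](C)[CH2:3][C@@H:2]1OC(C)=O`, which bonds change, how high is the barrier, and what does the transition state look like?

Tutor: Let us take that patiently, starting from the structures alone. On seeing them, the forecaster reasoned that the oxygen on C2 would feed electron density toward C3. As drawn, from left to right, this step is a 1,3-dipolar cycloaddition of an azimine to an alkene. Partner A is `C/[N:7]=[N+:4](\C)[N-:9]C(=O)OC`, which bears N4, N7 and N9, and partner B is `[CH2:3]=[CH:2]OC(C)=O`, which bears C2 and C3.

Read the drawing next. Two bonds form, N7-C3 and N9-C2. The drawn double bond N7-N4 drops to a single bond, and C3-C2 drops to a single bond as well. The ester group is bonded to N9, the acetoxy group to C2, and a methyl group to each of N4 and N7. The product carries a five-membered ring of three nitrogens and two carbons.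

Back to the forecaster. It expected the filled orbital of the alkene to be concentrated on C3 and the empty orbital of the dipole to be concentrated on N7. It reasoned that the ester group on N9 would dampen that end of the dipole. It thought that the oxygen on C2 would give the N9-C2 bond some help. The forecaster therefore expected N7-C3 to be clearly advanced and N9-C2 to stay long at the transition state. The forecaster judged that the dipole would be reactive and that the alkene would be an unactivated partner. It guessed the height of the barrier from those two traits. The forecaster pictured a ring only partly formed and a dipole only partly bent; it concluded that the transition state would be central.

Now the calculation takes over, and the climb comes next. What follows is electronic energy at ωB97X-D/def2-TZVP on geometries from B3LYP-D3(BJ)/def2-SVP in the gas phase wherever nothing else is named, with each barrier counted from the complex of the two partners. The path has a single stage. In the calculation that path carries a 22.0 kcal/mol barrier in electronic energy above the complex of the two partners at ωB97X-D/def2-TZVP//B3LYP-D3(BJ)/def2-SVP in the gas phase. The blind forecast of 17.0 kcal/mol for the barrier in electronic energy above the complex of the two partners at ωB97X-D/def2-TZVP//B3LYP-D3(BJ)/def2-SVP in the gas phase came out 5.0 kcal/mol too low. Over the whole step the computed energies give a reaction energy of -32.1 kcal/mol in electronic energy between the minima at the two ends of the path at ωB97X-D/def2-TZVP//B3LYP-D3(BJ)/def2-SVP in the gas phase.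

Now the geometry of the saddle point. The optimised structure has N7-C3 at 2.07 Å at the transition state. The forecast of 2.12 Å for N7-C3 came out 0.05 Å too long, which counts as a hit. The other new bond appears as N9-C2 at 2.15 Å. The forecast of 2.48 Å for N9-C2 came out 0.33 Å too long. For scale, the product has N7-C3 at 1.45 Å at the product end of the path and N9-C2 at 1.45 Å.

What does reaching that geometry cost each molecule? The electronic distortion energy of partner A at B3LYP-D3(BJ)/def2-SVP in the gas phase, 10.7 kcal/mol, and that of partner B, 9.8 kcal/mol, are about the same. Set against that stands an electronic interaction energy of -16.7 kcal/mol between the two distorted partners at the transition state at B3LYP-D3(BJ)/def2-SVP in the gas phase.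

Next come charge and bond order. By bond order is meant the Wiberg bond order in the IAO basis, by charge the IAO charge, at B3LYP-D3(BJ)/def2-SVP. Partner B has given up 0.07 e of charge at the transition state, and partner A has taken up 0.07 e of charge at the transition state.

How far have the bonds come by this point? The bond order of N9-C2 at the transition state, 0.32, is smaller than that of N7-C3, 0.43. The two bonds drawn double in the partners appear with N7-N4 with a bond order of 1.32 at the transition state and C3-C2 with a bond order of 1.45. N7-C3 stands at 43% of its change in bond order, and N9-C2 stands at 33% of its change in bond order. On average the two forming bonds stand at 38% of their change in bond order. The blind forecast that the transition state would be central does not hold: the transition state is early.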